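Start with what hangs on the atoms that have to meet. On one side stands `CC(=O)[CH:4]=[N+:2]=[N-:5]`, a diazo ketone. Its carbon C4 carries one hydrogen and an acetyl group, and the ketone carbonyl of that group sits right next to the reacting carbon. C4 is also joined to a chain of two nitrogens: N2 in the middle, with a formal plus charge, and N5 at the end, with a formal minus charge. On the other side stands `C[C:3](C=O)=[CH2:6]`, an unsaturated aldehyde. Its carbon-carbon double bond runs between C3 and C6. C3 carries a methyl group and the aldehyde group, while C6 is a plain methylene end with two hydrogens.

The whole change is drawn as `CC(=O)[CH:4]=[N+:2]=[N-:5].C[C:3](C=O)=[CH2:6]>>CC(=O)[C@H:4]1[N:2]=[N:5][CH2:6][C@:3]1(C)C=O`. Two bonds form in the same step. C4-C3 forms, joining the diazo carbon to the carbon with the methyl and aldehyde groups, and N5-C6 forms, joining the end nitrogen to the methylene carbon. C4-N2 drops to a single bond, and C3-C6 drops to a single bond.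

The product is `CC(=O)[C@H:4]1[N:2]=[N:5][CH2:6][C@:3]1(C)C=O`, with a ring of five atoms. Going round it, the order is C4, N2, N5, C6, C3 and back to C4. N2 and N5 are joined by a double bond as drawn, so the ring holds a nitrogen-nitrogen double bond. C4 keeps its hydrogen and acetyl group and now sits between N2 and C3. C3 keeps its methyl and aldehyde groups and now has four carbon neighbours. C6 is a ring methylene between N5 and C3. The acetyl and aldehyde groups therefore end up on neighbouring ring carbons, both carbonyls unchanged as drawn, and the product is drawn with a defined configuration at C4 and at C3.

This reaction's class has a card, which rests on 55 reactions of our own computing; each is, as drawn, a 1,3-dipolar cycloaddition of a diazo compound to an alkene, and has a path that joins its two ends; all of them are computed here along the path that bonds the substituted carbon of the alkene to the carbon end of the dipole, pair a diazo compound with a 1,1-disubstituted alkene, and vary in the group on the diazo carbon and in the second group on the carbon that bears a methyl group. Energies are electronic energies at ωB97M-V/def2-TZVP//B3LYP-D3(BJ)/def2-SVP in the gas phase; a barrier counts from the separated molecules. From 13.5 kcal/mol to 24.3 kcal/mol run the middle eight tenths of the card's barriers; the median of all is 18.8 kcal/mol. As an estimate for a member left out, the median of the others has a mean absolute error of 3.3 kcal/mol; for 47% of the members it lies within two kcal/mol. For this reaction the estimate, the median of the other members, is 18.7 kcal/mol. The calculation gives a barrier of 19.1 kcal/mol. Among the card's barriers this one lies inside the span that holds eight of ten. The estimate is 0.4 kcal/mol too low; this miss is smaller than the card's mean error, 3.3 kcal/mol. At the saddle point, for C4-C3 eight of ten of the card's reactions have 2.23 Å to 2.31 Å, the card estimates 2.27 Å, and the calculation gives 2.32 Å; for N5-C6 eight of ten of the card's reactions have 2.04 Å to 2.27 Å, the card estimates 2.13 Å, and the calculation gives 1.96 Å. The saddle point is central, judged by how far the bond changes have come.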